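Notes on one step, for later. What the forecaster could see: the two reactant structures, the products, the bonds that change, the level, the medium and what was asked. What it could not see: any number of the calculation. I start from the same drawing.

The step as drawn: `[F-:1].COc1ccc(C[S@@+:6](C)[CH3:8])cc1>>[F:1][CH3:8].COc1ccc(C[S:6]C)cc1`

The step drawn here, read from left to right, is a bimolecular nucleophilic substitution at an onium salt by an anion.

Partner A is `[F-:1]`, which bears F1, and partner B is `COc1ccc(C[S+:6](C)[CH3:8])cc1`, which bears S6 and C8.

Reading the drawing: partner A is a bare anion, with one formal negative charge on F1. In partner B the sulfur S6 bears a formal positive charge and three carbons: the methyl carbon C8, a second methyl carbon and a methylene carbon. That methylene leads to a benzene ring with a methoxy group at the para position. Two bonds change: F1-C8 forms and C8-S6 breaks. Both products are drawn neutral. The methyl group C8 ends up on fluorine, and the sulfur keeps its other two carbons.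

Now the forecast. From the structures one would expect fluoride to attack C8 from the back side. The forecaster thought fluoride a hard and strongly basic nucleophile with concentrated charge. The forecaster reasoned that the leaving group should be good because a neutral sulfide departs and the charge vanishes. It reasoned that fluoride would already sit near the positive sulfur in the complex of the two partners. The forecaster concluded with one definite figure for the barrier above that complex. For the geometry, the forecaster pictured a methyl transfer between a second-row sulfur and a small fluorine. It guessed one definite length for each of the two bonds at the saddle point. C8-S6 should be stretched noticeably past its normal length, and F1-C8 should still be long. The forecaster expected an early transition state because an ionic pair would collapse to two neutral molecules with a strong release of energy.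

Now the calculation, beginning with the shape of the path. The path has a single stage, and its saddle point carries a single imaginary frequency of 542i cm-1.

Take the bond that must break. The path carries C8-S6 at 1.80 Å at the reactant end of the path and C8-S6 at 2.28 Å at the transition state. For this bond, the forecast of 2.25 Å for C8-S6 came out 0.03 Å too short, which counts as a hit.

Then the bond that must form. The new bond ends with F1-C8 at 1.41 Å at the product end of the path, and the saddle point has F1-C8 at 1.95 Å at the transition state. The forecast of 2.05 Å for F1-C8 came out 0.10 Å too long, which counts as a hit.

Lengths alone leave open how far each bond has come, so bond orders are the next thing to look at. For this part, charges are IAO charges and bond orders are Wiberg bond orders in the IAO basis, at B3LYP-D3(BJ)/ma-def2-SVP (with p functions on hydrogen). The optimised structure has F1-C8 with a bond order of 0.34 at the transition state and C8-S6 with a bond order of 0.53. F1-C8 has covered 37% of the way to its product bond order, and C8-S6 has covered 46% of the way to its product bond order. The two forming and breaking bonds have made 42% of their change in bond order on average, with a synchronicity of 0.89 at the transition state. The imaginary mode can be split the same way: F1-C8 makes up 56% of the stretching of the two forming and breaking bonds in the imaginary mode, and C8-S6 makes up 44% of the stretching of the two forming and breaking bonds in the imaginary mode. As for where the saddle point lies on the path, the blind forecast that the transition state would be early does not hold: the saddle point is central.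

Charges next, atom by atom, each beside its starting value. The incoming fluorine shows F1 with a charge of -0.92 e at the reactant end of the path and F1 with a charge of -0.75 e at the transition state. The transferring carbon shows C8 with a charge of -0.50 e at the reactant end of the path and C8 with a charge of -0.22 e at the transition state. The sulfur shows S6 with a charge of 0.72 e at the reactant end of the path and S6 with a charge of 0.33 e at the transition state. Counted by whole partners, partner A has given up 0.25 e of charge at the transition state, and partner B has taken up 0.25 e of charge at the transition state.

Energies come in now. What follows is electronic energy at ωB97M-V/def2-TZVP on geometries from B3LYP-D3(BJ)/ma-def2-SVP (with p functions on hydrogen) in a conductor-like polarizable continuum model of acetonitrile, with each barrier counted from the complex of the two partners, wherever nothing else is named; the geometries were optimised in that medium too.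

Which frontier pairing lies closer? The gap from the HOMO of partner A to the LUMO of partner B at B3LYP-D3(BJ)/ma-def2-SVP (with p functions on hydrogen), 6.0 eV, is smaller than the gap from the HOMO of partner B to the LUMO of partner A at B3LYP-D3(BJ)/ma-def2-SVP (with p functions on hydrogen), 10.9 eV.

Between the two minima the step has a -9.7 kcal/mol reaction energy at ωB97M-V/def2-TZVP//B3LYP-D3(BJ)/ma-def2-SVP (with p functions on hydrogen) in a conductor-like polarizable continuum model of acetonitrile, in electronic energy, between the minima at the two ends of the path.

That leaves the climb itself. Keeping the structures of the saddle point and of the minima on both sides as B3LYP-D3(BJ)/ma-def2-SVP (with p functions on hydrogen) gave them, the barrier in electronic energy above the complex of the two partners in a conductor-like polarizable continuum model of acetonitrile is 21.5 kcal/mol at B3LYP-D3(BJ)/ma-def2-SVP (with p functions on hydrogen), 21.2 kcal/mol at B3LYP-D3(BJ)/def2-TZVP, 24.9 kcal/mol at M06-2X/def2-TZVP, 23.3 kcal/mol at PBE0-D3(BJ)/def2-TZVP and 24.4 kcal/mol at ωB97M-V/def2-TZVP.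

The blind forecast of 14.0 kcal/mol for the barrier in electronic energy above the complex of the two partners at ωB97M-V/def2-TZVP//B3LYP-D3(BJ)/ma-def2-SVP (with p functions on hydrogen) in a conductor-like polarizable continuum model of acetonitrile came out 10.4 kcal/mol too low.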